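A benzene ring shares one edge with a five-membered lactam ring, and a carbon of that lactam ring is joined by an exocyclic double bond, through a methine carbon, to a pyrrole ring: `c1cc(/C=C2\C(=O)Nc3c2c[c:1]([c:4](c3)[NH:6][C:2](=[O:3])[CH3:5])N(CC)CC)[nH]c1`. On the benzene ring, C1 carries a diethylamino group and its neighbour C4 carries N6. That nitrogen holds H6 and the acetyl carbon C2, which bears O3 and the methyl carbon C5. The motion is a rotation around the bond from carbon to nitrogen in an N-aryl amide. In the starting form C4 stands on the side of O3, and in the final form H6 does. Both geometries and energies were taken from OrbMol v2 (a neural network potential).

The forecaster had the drawing, the kind of step and a note on the starting form, and no number. It reasoned that the lone pair on N6 fed into the carbonyl, giving C2-N6 partial double character, so that turning the bond meant breaking that overlap. The starting form was read as the extended anilide, kept almost planar by a weak contact between O3 and the ring hydrogen next to C4, with H6 leaning toward the diethylamino nitrogen. In the final form the ring was pictured against C5 and pushed out of the amide plane, losing that contact and leaving the bond dipoles worse placed, though the ortho amine had already partly twisted the ring at the start and H6 kept some contact with it, so only a moderate uphill penalty was foreseen. The barrier was placed below that of a simple dialkyl amide, as the aryl group competed for the lone pair on N6, the electron-rich ring offset this only slightly, and the gas phase offered nothing to stabilise the polar planar form. At the saddle, N6 was taken to pyramidalise as the overlap was lost, which was judged to stretch the axis.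

The calculation followed the rotation from the starting form to the final form, with C2-N6 as the turning axis. OrbMol v2 approximates ωB97M-V in def2-TZVPD. Every bond stays intact along the path. Barriers count from the first minimum, as gas-phase electronic energy, if nothing else is said. The rotation requires a climb of 17.1 kcal/mol in electronic energy to the saddle point. The path started from one initial conformer. The guess for the barrier in electronic energy, 15.0 kcal/mol, lay 2.1 kcal/mol too low. Counted from the start, the final form is 4.7 kcal/mol higher in electronic energy. For end minus start in electronic energy the guess stood at 3.0 kcal/mol, 1.7 kcal/mol too low. The profile also holds a barrier of 16.7 kcal/mol in free energy (298 K, one atmosphere, low modes treated after Grimme) and a barrier of 12.4 kcal/mol in electronic energy for the way back. In free energy at 298 K the end lies at 5.1 kcal/mol against the start.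

In the starting form C2-N6 is 1.36 Å, at the top of the barrier 1.44 Å, in the final form 1.38 Å. For the axis at the saddle point the guess, 1.44 Å, equals what was computed. The dihedral angle O3-C2-N6-H6 goes from about 180° through 63° at the top of the barrier to about 15°. The torsion O3-C2-N6-C4 passes from about 0° in the starting form to -64° at the top of the barrier and to about 165° in the final form. At the top of the barrier both groups on N6 lean toward O3, one on each face of the carbonyl plane. The atoms attached to N6 are C2, C4 and H6. The sum of the three bond angles at N6 moves from 360° through about 340° at the top of the barrier to 355°. The acetyl group keeps its bonds to O3 and C5. C2-O3 goes from 1.22 Å through 1.20 Å at the top of the barrier to 1.22 Å. In the starting form C2-C5 is 1.51 Å, at the top of the barrier 1.50 Å, in the final form 1.51 Å. The ring carbon C4 stays bonded to N6 throughout. The group joined through C4-N6 turns as well: the tilt about C4-N6, counted from flat, goes from about 0° in the starting form to about 35° at the top of the barrier and to about 45° in the final form. The ring thus starts in the amide plane, so the guess that the ortho amine had already partly twisted it was wrong. Only one of the two paths over the top was calculated.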